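In the step `CC(=O)O[C:3]([CH:6]=[CH2:1])=[CH2:8].O=C1NC(=O)[CH:9]=[CH:5]1>>CC(=O)O[C:3]1=[CH:6][CH2:1][C@H:5]2C(=O)NC(=O)[C@H:9]2[CH2:8]1`, an acetate group sits on C3 through its ester oxygen. C3 is an inner carbon of the chain C1, C6, C3, C8, whose two ends, C1 and C8, are methylene carbons. C6 carries one hydrogen and no substituent. C5 and C9 are the two carbons of the double bond in the five-membered imide ring, and each is bonded to one carbonyl carbon of that ring. The two carbonyl groups are linked through the ring nitrogen, which bears a hydrogen. As drawn, from left to right, this step is a Diels-Alder reaction. C1-C5 and C8-C9 form, and a ring of C1, C6, C3, C8, C9 and C5 closes. C5-C9 drops to a single bond. C1-C6 and C3-C8 each drop to a single bond, and C6-C3 rises to a double bond. The transition state of this path is exo.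

The forecaster reasoned that the ester oxygen should push electron density into the diene and raise its highest occupied orbital. The two carbonyl groups beside C5 and C9 were expected to lower the lowest unoccupied orbital of the dienophile. The forecaster judged this a good pairing that should keep the barrier down. The forecaster also argued that an acetate group would be no strong donor, and it concluded that activation would be moderate. The forecaster reasoned that trading two pi bonds for two sigma bonds should drive the reaction strongly. It expected the cyclic dienophile to add a little more. It also expected the product to keep conjugation between the ester oxygen and the remaining double bond.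

Energies are given in electronic energy at ωB97M-V/def2-TZVP//B3LYP-D3(BJ)/def2-SVP in the gas phase, unless something else is named, and a barrier is counted from the separated molecules. The calculation gives a barrier of 12.2 kcal/mol in electronic energy above the separated molecules at ωB97M-V/def2-TZVP//B3LYP-D3(BJ)/def2-SVP in the gas phase. The blind forecast of 17.0 kcal/mol for the barrier in electronic energy above the separated molecules at ωB97M-V/def2-TZVP//B3LYP-D3(BJ)/def2-SVP in the gas phase was 4.8 kcal/mol too high. The complex of the two partners offers a second zero. From that minimum the climb is a barrier of 17.5 kcal/mol in electronic energy above the complex of the two partners at ωB97M-V/def2-TZVP//B3LYP-D3(BJ)/def2-SVP in the gas phase. The spacing of these two zeros can be read at the level of the geometry optimisation. Counted from the complex of the two partners the barrier in electronic energy at B3LYP-D3(BJ)/def2-SVP in the gas phase is 5.8 kcal/mol higher than counted from the separated molecules. Keep basis-set superposition in mind: with a double-zeta basis, partners that sit close use each other's basis functions, so the complex and the saddle point both come out a few kcal/mol too low relative to the separated molecules.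

The next variable is the electronic method applied to fixed structures. Keeping the structures of the saddle point and of the minima on both sides as B3LYP-D3(BJ)/def2-SVP gave them, the barrier in electronic energy above the separated molecules in the gas phase is 6.7 kcal/mol at B3LYP-D3(BJ)/def2-SVP, 9.3 kcal/mol at B3LYP-D3(BJ)/def2-TZVP, 8.9 kcal/mol at M06-2X/6-31G(d), 13.4 kcal/mol at ωB97X-D/def2-TZVP and 12.2 kcal/mol at ωB97M-V/def2-TZVP. Each shift below starts from the level of the geometry. Going from B3LYP-D3(BJ)/def2-SVP to B3LYP-D3(BJ)/def2-TZVP//B3LYP-D3(BJ)/def2-SVP, in electronic energy in the gas phase, raises the barrier, counted from the separated molecules, by 2.6 kcal/mol. Going from B3LYP-D3(BJ)/def2-SVP to M06-2X/6-31G(d)//B3LYP-D3(BJ)/def2-SVP, in electronic energy in the gas phase, raises the barrier, counted from the separated molecules, by 2.2 kcal/mol, and going from B3LYP-D3(BJ)/def2-SVP to ωB97X-D/def2-TZVP//B3LYP-D3(BJ)/def2-SVP, in electronic energy in the gas phase, raises the barrier, counted from the separated molecules, by 6.7 kcal/mol. Solvent continua come last. For acetonitrile, going from the gas phase to a conductor-like polarizable continuum model of acetonitrile at B3LYP-D3(BJ)/def2-SVP, in electronic energy, moves the barrier, counted from the separated molecules, by 0.2 kcal/mol, which counts as about the same, and going from the gas phase to the SMD (solvation model based on density) continuum model of acetonitrile at B3LYP-D3(BJ)/def2-SVP, in electronic energy, moves the barrier, counted from the separated molecules, by 0.4 kcal/mol, which counts as about the same. For toluene, going from the gas phase to a conductor-like polarizable continuum model of toluene at B3LYP-D3(BJ)/def2-SVP, in electronic energy, moves the barrier, counted from the separated molecules, by 0.1 kcal/mol, which counts as about the same, and going from the gas phase to the SMD (solvation model based on density) continuum model of toluene at B3LYP-D3(BJ)/def2-SVP, in electronic energy, moves the barrier, counted from the separated molecules, by 0.3 kcal/mol, which counts as about the same.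

What remains is where the step leads. The path ends with a reaction energy of -46.1 kcal/mol in electronic energy between the minima at the two ends of the path at ωB97M-V/def2-TZVP//B3LYP-D3(BJ)/def2-SVP in the gas phase. That path also has a reaction energy of -43.7 kcal/mol in electronic energy between the minima at the two ends of the path at B3LYP-D3(BJ)/def2-SVP in the gas phase. The two sides show a reaction energy of -52.9 kcal/mol in electronic energy between the separate, relaxed molecules of the two sides at ωB97M-V/def2-TZVP//B3LYP-D3(BJ)/def2-SVP in the gas phase. The blind forecast of -35.0 kcal/mol for the reaction energy in electronic energy between the separate, relaxed molecules of the two sides at ωB97M-V/def2-TZVP//B3LYP-D3(BJ)/def2-SVP in the gas phase was 17.9 kcal/mol too high.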